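In the reaction as drawn, `C[c:5]1oc(=O)[cH:9][cH:4][cH:8]1.OC[C:7]#[CH:2]>>C[C@@:5]12OC(=O)[C@@H:9]([CH:4]=[CH:8]1)[C:7](CO)=[CH:2]2`, the methyl group of the pyrone sits on C5, which also carries the ring oxygen, while C9 bears a hydrogen and stands next to the carbonyl carbon. In the alkyne, C7 carries the hydroxymethyl group and the terminal C2 carries a hydrogen. As drawn, from left to right, this step is a Diels-Alder reaction of a 2-pyrone with an alkyne. Two bonds form, C9-C7 and C5-C2. C4-C8 rises to a double bond, and C9-C4 and C8-C5 each drop to a single bond. C7-C2 is triple in the alkyne and double in the product.

How high is the barrier of this step, and what does that figure change with when one saddle point is quoted in different ways? Unless something else is named, an energy here is an electronic energy at ωB97M-V/def2-TZVP on geometries from B3LYP-D3(BJ)/def2-SVP in the gas phase, and a barrier is counted from the separated molecules. On that convention, the calculation places the saddle point at a barrier of 22.0 kcal/mol in electronic energy above the separated molecules at ωB97M-V/def2-TZVP//B3LYP-D3(BJ)/def2-SVP in the gas phase.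

Zero-point energy is the vibrational energy that a molecule keeps even in its lowest vibrational state. Including it yields a barrier of 22.9 kcal/mol in electronic energy with zero-point energy above the separated molecules at ωB97M-V/def2-TZVP//B3LYP-D3(BJ)/def2-SVP in the gas phase, and as a shift, going from electronic energy to electronic energy with zero-point energy at B3LYP-D3(BJ)/def2-SVP in the gas phase moves the barrier, counted from the separated molecules, by 0.9 kcal/mol, which counts as about the same. Enthalpy comes next, with a barrier of 22.2 kcal/mol in enthalpy above the separated molecules at ωB97M-V/def2-TZVP//B3LYP-D3(BJ)/def2-SVP in the gas phase. The step to free energy brings a barrier of 35.9 kcal/mol in free energy (harmonic, 1 atm) above the separated molecules at ωB97M-V/def2-TZVP//B3LYP-D3(BJ)/def2-SVP in the gas phase. As a shift, going from electronic energy to free energy (harmonic, 1 atm) at B3LYP-D3(BJ)/def2-SVP in the gas phase raises the barrier, counted from the separated molecules, by 13.9 kcal/mol. The treatment of the low modes gives a barrier of 36.3 kcal/mol in free energy (low modes after Grimme, 1 atm) above the separated molecules at ωB97M-V/def2-TZVP//B3LYP-D3(BJ)/def2-SVP in the gas phase. The choice of standard state leaves two numbers, a barrier of 34.0 kcal/mol in free energy (harmonic, 1 M) above the separated molecules at ωB97M-V/def2-TZVP//B3LYP-D3(BJ)/def2-SVP in the gas phase and a barrier of 34.4 kcal/mol in free energy (low modes after Grimme, 1 M) above the separated molecules at ωB97M-V/def2-TZVP//B3LYP-D3(BJ)/def2-SVP in the gas phase.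

The level of theory is the next question, with the structures held fixed. Side by side, the barrier in electronic energy above the separated molecules in the gas phase, always with the saddle point and the minima on both sides as optimised at B3LYP-D3(BJ)/def2-SVP, comes to 18.1 kcal/mol at B3LYP-D3(BJ)/def2-SVP, 17.3 kcal/mol at B3LYP-D3(BJ)/6-31G(d), 20.5 kcal/mol at M06-2X/6-311+G(d,p), 15.4 kcal/mol at PBE0-D3(BJ)/def2-SVP and 22.0 kcal/mol at ωB97M-V/def2-TZVP. Taken singly, in electronic energy in the gas phase, the change from B3LYP-D3(BJ)/def2-SVP to B3LYP-D3(BJ)/6-31G(d)//B3LYP-D3(BJ)/def2-SVP moves the barrier, counted from the separated molecules, by 0.8 kcal/mol, which counts as about the same. In the same comparison, in electronic energy in the gas phase, the change from B3LYP-D3(BJ)/def2-SVP to M06-2X/6-311+G(d,p)//B3LYP-D3(BJ)/def2-SVP raises the barrier, counted from the separated molecules, by 2.4 kcal/mol, and in electronic energy in the gas phase, the change from B3LYP-D3(BJ)/def2-SVP to PBE0-D3(BJ)/def2-SVP//B3LYP-D3(BJ)/def2-SVP lowers the barrier, counted from the separated molecules, by 2.7 kcal/mol.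

What remains open on this saddle point is the medium. Of the two polar settings, going from the gas phase to a conductor-like polarizable continuum model of acetonitrile at B3LYP-D3(BJ)/def2-SVP, in electronic energy, raises the barrier, counted from the separated molecules, by 1.1 kcal/mol, and going from the gas phase to the SMD (solvation model based on density) continuum model of acetonitrile at B3LYP-D3(BJ)/def2-SVP, in electronic energy, moves the barrier, counted from the separated molecules, by 1.0 kcal/mol, which counts as about the same. For the other two, going from the gas phase to a conductor-like polarizable continuum model of toluene at B3LYP-D3(BJ)/def2-SVP, in electronic energy, moves the barrier, counted from the separated molecules, by 0.6 kcal/mol, which counts as about the same, and going from the gas phase to the SMD (solvation model based on density) continuum model of toluene at B3LYP-D3(BJ)/def2-SVP, in electronic energy, moves the barrier, counted from the separated molecules, by 0.9 kcal/mol, which counts as about the same.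

Beyond the saddle point lies the bridged lactone. The path closes with a reaction energy of -30.9 kcal/mol in electronic energy between the minima at the two ends of the path at B3LYP-D3(BJ)/def2-SVP in the gas phase. The step ends with a reaction energy of -34.7 kcal/mol in electronic energy between the minima at the two ends of the path at ωB97M-V/def2-TZVP//B3LYP-D3(BJ)/def2-SVP in the gas phase.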